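Question: how does `N[c:2]1[cH:1][c:8](N)[c:6](N)[nH]1` close to the bicyclic isomer `NC1=C[C@]2(N)N[C@]12N`, where on the path does the transition state lie, and how high is the barrier?

The reactant is a five-membered ring made of four carbons and one nitrogen that carries a hydrogen. C2 and C6 are the two carbons next to that ring nitrogen, and each bears an amino group. C8, the neighbour of C6, bears the third amino group, while C1, between C8 and C2, carries only a hydrogen. With labels the step is `N[c:8]1[cH:1][c:2](N)[nH][c:6]1N>>N[C:8]1=[CH:1][C@:2]2(N)N[C@:6]12N`. One new bond is drawn: C6-C2 forms across the ring. That closes a ring of three atoms, made of C2, C6 and the nitrogen, which shares the new bond with a ring of four carbons. In the product C2 and C6 each have four single bonds, and the drawn double bond of the four-membered ring stands at C8-C1.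

From the structures alone, the forecaster reasoned that the reactant is well stabilised by its cyclic pi system and that the three amino groups add to this. It reasoned that the product gives all of this up and takes on two small fused rings, so the product should lie high above the reactant. The forecaster judged that the amino groups would moderate this penalty somewhat, and it still expected a very high barrier. The forecaster inferred that C2 and C6 would have to come almost to bonding distance at the transition state, so it expected a late one. The forecaster thought that the path would run in one stage without a hidden intermediate, since only one bond forms and no other group has to rearrange.

Now the path itself. Two conventions come in here: by bond order is meant the Wiberg bond order in the IAO basis, and energies are given in electronic energy at B3LYP-D3(BJ)/def2-SVP in the gas phase, unless something else is named, and a barrier is counted from the minimum at the reactant end of the path. The thing to watch is the distance between C2 and C6 across the ring. In the middle of the stretch, at 50% of the stretch of the path in which the bonds change the electronic energy at B3LYP-D3(BJ)/def2-SVP in the gas phase is 81.0 kcal/mol above the minimum at the reactant end of the path, with C6-C2 at 1.85 Å (bond order 0.49). On its location, the transition state lies at 50% of the stretch of the path in which the bonds change. On that question of position, the blind forecast that the transition state would be late does not hold: judged by how far the bond changes have come, the transition state is central.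

How high is the barrier? The calculation gives a barrier of 81.0 kcal/mol in electronic energy above the minimum at the reactant end of the path at B3LYP-D3(BJ)/def2-SVP in the gas phase. On the same geometries the calculation gives a barrier of 78.4 kcal/mol in electronic energy above the minimum at the reactant end of the path at ωB97M-V/def2-TZVP//B3LYP-D3(BJ)/def2-SVP in the gas phase. As for the height, the blind forecast of 65.0 kcal/mol for the barrier in electronic energy above the minimum at the reactant end of the path at B3LYP-D3(BJ)/def2-SVP in the gas phase came out 16.0 kcal/mol too low.

What remains is the product side, where the same contact and the energy are again the things to look at. Close to the end, at 98% of the stretch of the path in which the bonds change the electronic energy at B3LYP-D3(BJ)/def2-SVP in the gas phase is 73.8 kcal/mol above the minimum at the reactant end of the path, with C6-C2 at 1.50 Å (bond order 0.84). As for the form of the path, the blind forecast that the path would run in one stage holds: the path runs in one stage.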